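Start with the groups, and you can read them straight off the drawing: in `CN[C:9](=O)[C:4](C)(O)[C-:8]=[NH2+:7]>>CN[C:9](=O)/[C:8]([NH2:7])=[C:4](\C)O` a methyl group, a hydroxyl group and the carbonyl carbon C9 all sit on C4, and C4 is joined to C8. In this step a carbon-carbon bond forms, a carbon-carbon bond breaks, a carbon-carbon single bond becomes a double bond and a carbon-nitrogen double bond becomes a single bond; the steps of its class, steps that start from one molecule, taken from a public data set and computed anew, all share this pattern of bonds between the same elements. The sorting looks at the changing bonds and at which of them share an atom, at nothing beyond in the molecule; the members hold up to 10 non-hydrogen atoms.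

What is the reactant? It is a single open-chain molecule with two formal charges on neighbouring atoms: C8 bears the negative charge and is doubly bonded to N7, which bears the positive charge and two hydrogens. C9 is the carbon of an amide group, carrying the carbonyl oxygen and a methylamino group. Which bonds change? C9-C4 breaks and C9-C8 forms, and you can see the whole amide group pass from C4 to its neighbour C8. C8-N7 drops to a single bond, and C8-C4 rises to a double bond. What is new in the product? It carries no formal charge, and its new double bond joins C8, now bearing an amino group and the amide group, to C4, now bearing the methyl and hydroxyl groups. And the saddle point? There C4, C8 and C9 form a ring of three atoms, and N7 lies outside it.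

Geometries from B3LYP-D3(BJ)/def2-SVP; on them electronic energies in the gas phase, barriers from the minimum at the reactant end of the path. At M06-2X/def2-TZVP this step's barrier is 23.8 kcal/mol, at ωB97M-V/def2-TZVP 25.0 kcal/mol: a move by +1.2 kcal/mol. The 137 steps of its class computed alike show +2.1 kcal/mol in the median for that change, eight of ten between +1.2 kcal/mol and +2.8 kcal/mol: this step lies at the lower edge of that span. In eight of ten or more of these steps the class's median, added to the barrier at M06-2X/def2-TZVP, gave the barrier at ωB97M-V/def2-TZVP to within 0.9 kcal/mol: on a next step of the class computed alike allow for that much. For this step the sum of 23.8 kcal/mol and the median is 25.9 kcal/mol; the barrier at ωB97M-V/def2-TZVP is 25.0 kcal/mol, 0.9 kcal/mol away, within the allowance; without the median the distance is 1.2 kcal/mol. The 137 steps counted include this step.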